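The forecaster saw only the two drawn structures, the list of bonds that change, the method and the medium; it saw no energy, no length and no bond order from the calculation. The reactant is `CO[C:2]([O:4][CH2:5][C:6](NC(C)=O)=[CH2:9])=[CH2:7]` and the product is `CO[C:2](=[O:4])[CH2:7][CH2:9][C:6](NC(C)=O)=[CH2:5]`. Anyone can read the connectivity from these drawings. C2 bears a methoxy group, the terminal methylene C7 and the oxygen O4. O4 is linked through the methylene C5 to C6, and C6 bears the acetamido group and the terminal methylene C9. On the way to the product, C7-C9 forms and O4-C5 breaks. In the drawings C2-O4 rises to a double bond, as does C5-C6. C7-C2 drops to a single bond, and the same holds for C6-C9. The reacting atoms make a ring of six atoms at the transition state, and its shape is a boat.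

From these structures the forecaster reasoned toward a barrier. It reasoned that the methoxy group on C2 should push electron density toward C7 and should stabilise the growing carbonyl at C2. The forecaster thought that this donor would make the rearrangement easier than in the unsubstituted parent. The acetamido group on C6 was expected to help as well, though the forecaster judged its effect to be the weaker of the two. The forecaster assumed that the boat would cost something over the chair, so the guessed barrier should lie above the value it pictured for the chair. For the geometry, the forecaster expected the new carbon-carbon contact to be long and the breaking carbon-oxygen bond to be stretched. The transition state itself was expected to stand balanced between reactant and product.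

The geometry comes before the energy. In the reactant the bond that must go is an ordinary single bond, with O4-C5 measuring 1.41 Å at the reactant end of the path. The optimised saddle point has O4-C5 measuring 1.88 Å at the transition state. The forecast of 2.05 Å for O4-C5 came out 0.17 Å too long. The partner in the exchange is the contact between the two terminal methylene carbons. The same structure shows C7-C9 measuring 2.52 Å. On this distance, the forecast of 2.30 Å for C7-C9 came out 0.22 Å too short. At the other end of the path the bond is closed, with C7-C9 measuring 1.55 Å at the product end of the path. The saddle point is characterised by a single imaginary frequency of 458i cm-1, and O4-C5 makes up 64% of the stretching of the two forming and breaking bonds in the imaginary mode.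

Lengths of different kinds of bond are awkward to set side by side, and bond orders offer a common scale. A convention is needed here: by bond order is meant the Wiberg bond order in the IAO basis, by charge the IAO charge, at B3LYP-D3(BJ)/def2-SVP. For the two bonds of the exchange the analysis yields an O4-C5 bond order of 0.47 at the transition state and a C7-C9 bond order of 0.25. Set against their end values, O4-C5 has covered 50% of the way to its product bond order, while C7-C9 has covered 25% of the way to its product bond order. The four bonds that only shift their order can be followed in the same way. On the side of C2 the saddle point carries a C2-O4 bond order of 1.33 and a C7-C2 bond order of 1.48. On the side of C6 it carries a C5-C6 bond order of 1.27 and a C6-C9 bond order of 1.54. As to the course of the whole path, the path runs in one stage, and along the path O4-C5 changes before C7-C9. For the exchange as a whole, on average the two forming and breaking bonds stand at 38% of their change in bond order at the transition state. Where the saddle point lies between the two ends is the next question. The blind forecast that the transition state would be central does not hold: the transition state is early.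

What remains is the height of the saddle point. The convention for energies is this: barriers are counted from the reactant at its lowest located minimum; unless something else is named they are given in electronic energy, in the gas phase, at ωB97M-V/def2-TZVP//B3LYP-D3(BJ)/def2-SVP. The overall change from reactant to product comes out as a reaction energy of -39.5 kcal/mol in electronic energy between the separate, relaxed molecules of the two sides at ωB97M-V/def2-TZVP//B3LYP-D3(BJ)/def2-SVP in the gas phase. For the boat-shaped saddle point the calculation finds a barrier of 29.9 kcal/mol in electronic energy above the reactant at its lowest located minimum at ωB97M-V/def2-TZVP//B3LYP-D3(BJ)/def2-SVP in the gas phase. Concerning that height, the blind forecast of 26.0 kcal/mol for the barrier in electronic energy above the reactant at its lowest located minimum at ωB97M-V/def2-TZVP//B3LYP-D3(BJ)/def2-SVP in the gas phase came out 3.9 kcal/mol too low.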